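In `CC(C)[C:9](=[CH:7]/[CH:5]=[CH2:11])/[CH:4]=[CH:6]\[CH3:2]>>CC(C)[C:9](/[CH:7]=[CH:5]\[CH3:11])=[CH:4]/[CH:6]=[CH2:2]`, the left side carries a methyl group on C6, whose carbon is C2 and which holds H2, and a methylene end, C11, on C5. Between these two carbons the chain runs through C6, C4, C9, C7 and C5, and three double bonds alternate with single bonds along it. C9, the middle atom of the seven-carbon chain, bears an isopropyl group. On the right side, the former H2 stands on C11. H2-C2 breaks and H2-C11 forms. Along the chain, C2-C6, C4-C9 and C7-C5 each rise to a double bond, while C6-C4, C9-C7 and C5-C11 each drop to a single bond. The step drawn here, read from left to right, is a [1,7]-sigmatropic hydrogen shift. The molecules on the two sides of this step are the same, though atoms have changed places: the step is degenerate.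

The saddle point and the minima on both sides were optimised at B3LYP-D3(BJ)/def2-SVP in the gas phase. How high is the barrier for carrying H2 from C2 to C11, and by how much does that number differ from level to level on these geometries? Unless something else is named, an energy here is an electronic energy at B3LYP-D3(BJ)/def2-SVP in the gas phase and a barrier is counted from the reactant at its lowest located minimum. Each other level here is a single point on the same structures.

The first level to take is B3LYP-D3(BJ)/def2-TZVP, a change of basis set alone. Going from B3LYP-D3(BJ)/def2-SVP to B3LYP-D3(BJ)/def2-TZVP//B3LYP-D3(BJ)/def2-SVP, in electronic energy in the gas phase, raises the barrier, counted from the reactant at its lowest located minimum, by 2.3 kcal/mol. Next comes PBE0-D3(BJ)/def2-TZVP, with that same basis set under another functional. Going from B3LYP-D3(BJ)/def2-SVP to PBE0-D3(BJ)/def2-TZVP//B3LYP-D3(BJ)/def2-SVP, in electronic energy in the gas phase, moves the barrier, counted from the reactant at its lowest located minimum, by 0.3 kcal/mol: the two values count as about the same.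

What are the barriers themselves? With the saddle point and the minima on both sides kept as optimised at B3LYP-D3(BJ)/def2-SVP, the barrier in electronic energy above the reactant at its lowest located minimum in the gas phase comes to 21.8 kcal/mol at B3LYP-D3(BJ)/def2-SVP, 24.1 kcal/mol at B3LYP-D3(BJ)/def2-TZVP and 22.1 kcal/mol at PBE0-D3(BJ)/def2-TZVP.

Now the two ends of the step. At the level of the geometries, the calculation has a reaction energy of 0.0 kcal/mol in electronic energy between the reactant and the product, each at its lowest located minimum at B3LYP-D3(BJ)/def2-SVP in the gas phase. The first single-point level shows a reaction energy of 0.0 kcal/mol in electronic energy between the reactant and the product, each at its lowest located minimum at B3LYP-D3(BJ)/def2-TZVP//B3LYP-D3(BJ)/def2-SVP in the gas phase. The second shows a reaction energy of 0.0 kcal/mol in electronic energy between the reactant and the product, each at its lowest located minimum at PBE0-D3(BJ)/def2-TZVP//B3LYP-D3(BJ)/def2-SVP in the gas phase.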